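Trust the drawing first and nothing else yet: `C[C:5](=[N:6]/N)/[C:9](C)=[C:2](\C)O>>C[C:5]1=[C:9](C)[C:2](C)(O)[N:6]1N`. C2 carries a methyl group and a hydroxyl group, C9 carries a methyl group, C5 carries a methyl group as well, and N6 carries an amino group. The open chain runs N6, C5, C9, C2, with a double bond at each end of it. The product as drawn holds a ring of four atoms, closed between the two ends of that chain. C2-N6 forms, and it is the only new bond; nothing breaks. C2-C9 drops to a single bond, C5-N6 drops to a single bond, and C5-C9 rises to a double bond.

From these structures the forecaster reasoned that a conjugated chain was closing on itself in an electrocyclic ring closure. It reasoned that the closure would give up conjugation for a tight ring, and that the product would lie well above the reactant. Since the product should lie above the reactant, the transition state was expected to resemble the product and to come late. The forecaster pictured a single twist-and-close motion with no intermediate plateau, so the path should run in one stage. The forecaster argued that the lost conjugation would have to be paid for in the barrier above the relaxed reactant.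

Two definitions come first. What follows is electronic energy at B3LYP-D3(BJ)/def2-SVP in the gas phase wherever nothing else is named, with each barrier counted from the minimum at the reactant end of the path. Also, by bond order is meant the Wiberg bond order in the IAO basis.

The atoms to watch are C2 and N6. How far apart are they near the start of the stretch? At 1% of the stretch of the path in which the bonds change the electronic energy at B3LYP-D3(BJ)/def2-SVP in the gas phase is 26.0 kcal/mol above the minimum at the reactant end of the path, with C2-N6 at 2.80 Å (bond order 0.07). Where along that stretch does the top of the climb sit? The transition state lies at 57% of the stretch of the path in which the bonds change. How far has the bond change come there? The blind forecast that the transition state would be late does not hold: judged by how far the bond change has come at the transition state, 46% (under 40% early, over 60% late), the transition state is central; the per cent of the stretch says where it lies on the way, which is another measure. And C2-N6 alone: where does it reach the middle of its change? C2-N6 reaches half of its change at 60% of the stretch of the path in which the bonds change.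

How high is the top? Here the calculation gives a 58.1 kcal/mol barrier in electronic energy above the minimum at the reactant end of the path at ωB97M-V/def2-TZVP//B3LYP-D3(BJ)/def2-SVP in the gas phase. Beside it stands a 55.4 kcal/mol barrier in electronic energy above the minimum at the reactant end of the path at B3LYP-D3(BJ)/def2-SVP in the gas phase. The blind forecast of 40.0 kcal/mol for the barrier in electronic energy above the minimum at the reactant end of the path at B3LYP-D3(BJ)/def2-SVP in the gas phase was 15.4 kcal/mol too low. How many stages does the bond change take? The blind forecast that the path would run in one stage holds: along the path the bonds change in one stage.

How close do C2 and N6 stand at the last point worth checking? At 97% of the stretch of the path in which the bonds change the electronic energy at B3LYP-D3(BJ)/def2-SVP in the gas phase is 36.4 kcal/mol above the minimum at the reactant end of the path, with C2-N6 at 1.66 Å (bond order 0.81). At 97% of that stretch the path is not yet at its end: the energy there lies 19.4 kcal/mol above the minimum at the product end of the path. Last comes a reaction energy in electronic energy between the minima at the two ends of the path at B3LYP-D3(BJ)/def2-SVP in the gas phase that comes to 17.0 kcal/mol.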